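At the reactant end of the path stand an aryl azide and an alkene, written here with their reacting atoms labelled: `Clc1ccccc1[N:8]=[N+:2]=[N-:6].CS(=O)(=O)/[CH:1]=[CH:3]/C>>CS(=O)(=O)[C@H:1]1[N:8](c2ccccc2Cl)[N:2]=[N:6][C@@H:3]1C`. The step drawn here, read from left to right, is a 1,3-dipolar cycloaddition of an azide to an alkene.

Three nitrogens in a row make up the azide. N8 holds the benzene ring, and the ring carbon next to that position carries the chlorine. N2 is the central nitrogen, with the formal plus charge, and N6 is the terminal nitrogen, with the formal minus charge. In the alkene, C1 and C3 share the double bond; C1 carries the methylsulfonyl group and C3 carries the methyl group.

The right-hand side of the drawing tells which bonds have to change. Two bonds form, N8-C1 and N6-C3. C1-C3 drops to a single bond, and N8-N2 drops to a single bond as well. The product holds a ring of five atoms. Every atom on the left reappears on the right, and nothing leaves. In that ring, C1 bears a hydrogen, the sulfur, N8 and C3, while C3 bears a hydrogen, the methyl carbon, N6 and C1, which makes each of them a stereocentre as drawn.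

The atoms to watch are N8 and C1 on one side, N6 and C3 on the other. By bond order is meant the Wiberg bond order in the IAO basis, by charge the IAO charge. Unless something else is named, an energy here is an electronic energy at B3LYP-D3(BJ)/def2-SVP in the gas phase and a barrier is counted from the complex of the two partners.

Where do N8, C1, N6 and C3 stand partway up the path? Once 25% of the stretch of the path in which the bonds change lies behind, the electronic energy at B3LYP-D3(BJ)/def2-SVP in the gas phase has come to 18.1 kcal/mol above the complex of the two partners; N8-C1 measures 2.34 Å (bond order 0.13), N6-C3 measures 2.31 Å (0.16).

Where does the transition state lie? The transition state lies at 49% of the stretch of the path in which the bonds change.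

How high does the path stand at that point? The transition state sits at a 22.6 kcal/mol barrier at B3LYP-D3(BJ)/def2-SVP in the gas phase, in electronic energy, above the complex of the two partners. A second level gives a 26.3 kcal/mol barrier at ωB97M-V/def2-TZVP//B3LYP-D3(BJ)/def2-SVP in the gas phase, in electronic energy, above the complex of the two partners.

How far have the two forming bonds come at the transition state? The two forming bonds have made 39% of their change in bond order at the transition state, on average: by that measure (under 40% early, over 60% late) it is early; where it lies on the way, in per cent of the stretch, is another measure. The path has a single stage.

On the far side of the transition state, where do N8 and C1, and N6 and C3, stand? Once 76% of the stretch of the path in which the bonds change lies behind, the electronic energy at B3LYP-D3(BJ)/def2-SVP in the gas phase has come to 12.1 kcal/mol above the complex of the two partners; N8-C1 measures 1.86 Å (bond order 0.68), N6-C3 measures 1.69 Å (0.80).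

At 76% of that stretch the path is not yet at its end: the energy there lies 27.2 kcal/mol above the minimum at the product end of the path. The step as a whole comes out with a -15.1 kcal/mol reaction energy at B3LYP-D3(BJ)/def2-SVP in the gas phase, in electronic energy, between the minima at the two ends of the path.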